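What has to be made and broken, atom label by atom label, in `C[OH:3].[H]/N=[C:9](/C)[CH:1]=C>>[H]/N=[C:9](/C)[O:3]C.C=[CH2:1]`?

Sorted by what happens to the bonds, this step stands with steps that start from two molecules, from a public data set, recomputed alike, in which likewise a carbon-hydrogen bond forms, a carbon-oxygen bond forms, a carbon-carbon bond breaks and a hydrogen-oxygen bond breaks. Of a structure only the changing bonds, and which of them have an atom in common, decide on membership; 10 non-hydrogen atoms is the largest member's size.

H3-C1 and O3-C9 are the bonds to be made; O3-H3 and C9-C1 are the bonds to be broken. Each of the four atoms H3, C1, C9 and O3 stands in two of these changing bonds.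

Which molecules bring these atoms? Methanol, `C[OH:3]`, brings O3, which carries a methyl group and H3. The second molecule, `[H]/N=[C:9](/C)[CH:1]=C`, is an imine with a vinyl group. Its C9 is the imine carbon: it has a double bond to a nitrogen that bears a hydrogen, and it also carries a methyl group and C1. C1 is the inner carbon of the vinyl group, with one hydrogen and a double bond to a terminal methylene.

How do the reacting atoms stand at the saddle point? They form a ring of four atoms, running from O3 to H3, C1, C9 and back to O3.

What is new in the products? In the imidate `[H]/N=[C:9](/C)[O:3]C`, C9 bears O3 where it bore the vinyl group, and O3 links C9 to the methyl group. In ethene, `C=[CH2:1]`, C1 now bears the former H3 as its second hydrogen.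

Electronic energies in the gas phase, barriers from the separated molecules; both levels on geometries from B3LYP-D3(BJ)/def2-SVP.

From M06-2X/def2-TZVP to ωB97M-V/def2-TZVP this step's barrier goes from 79.6 kcal/mol to 79.0 kcal/mol: by -0.6 kcal/mol. Its class, 69 steps computed alike, has a median of -0.3 kcal/mol for that change, with eight of ten from -1.3 kcal/mol to +0.2 kcal/mol: this step lies inside that span. In the median the class hardly moves, by -0.3 kcal/mol: what matters is the allowance; what carries over to a next step computed alike is the barrier at M06-2X/def2-TZVP plus the class's median, with an allowance of 1.0 kcal/mol, as an estimate of the barrier at ωB97M-V/def2-TZVP: of the steps counted, eight of ten or more bear that out. With nothing added this step's barriers at M06-2X/def2-TZVP and at ωB97M-V/def2-TZVP lie 0.6 kcal/mol apart; the sum with the median, 79.3 kcal/mol, is 0.3 kcal/mol off, within the allowance. This step is one of the 69 steps counted.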